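Both dienes, `C[C:6]1=[CH:5][CH:3]=[CH:9]C1` and `COC(=O)[C:6]1=[CH:5][CH:3]=[CH:9]C1`, are five-membered rings with two carbon-carbon double bonds, and both meet the same partner, acetaldehyde, `C[CH:1]=[O:4]`. The ends of the diene are C6 and C9, and the carbonyl group of the partner is C1 and O4. The methyl member carries a methyl group on C6. The methoxycarbonyl member carries a methoxycarbonyl group on that same atom, and nothing else differs. Two bonds form, C6-C1 and C9-O4. The group therefore sits directly on an atom that gains a bond. In the drawn product, C5-C3 rises to a double bond, and C6-C5, C3-C9 and C1-O4 each drop to a single bond.

What should the group on C6 do to the barrier? The forecaster reasoned that electrons would flow from the diene toward the carbonyl carbon C1. It expected the methyl group to act as a mild donor and, probably mistakenly, to make C6 a better partner for C1; a donor on C6 mainly activates the far end, C9. The ester group was thought to pull density out of the diene and, probably also mistakenly, to drain C6; an ester there draws π density mainly from C5 and C9. In the forecaster's view, the ester's conjugation with the diene should soften that penalty somewhat. The forecaster concluded that the methyl member would have the lower barrier, by a gap that this conjugation would temper.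

The level is ωB97M-V/def2-TZVP//B3LYP-D3(BJ)/def2-SVP in the gas phase and the energies are given in electronic energy, unless something else is named; a barrier is counted from the separated molecules. Each member's transition state is the exo one; the endo paths are not compared here. The blind forecast that the methyl member would have the lower barrier does not hold: the barrier in electronic energy above the separated molecules at ωB97M-V/def2-TZVP//B3LYP-D3(BJ)/def2-SVP in the gas phase for the methoxycarbonyl member, 22.1 kcal/mol, is lower than that for the methyl member, 23.6 kcal/mol. On the size of the gap, the blind forecast of 3.0 kcal/mol for the gap by which the methyl member would lie below the other, both barriers taken in electronic energy above the separated molecules at ωB97M-V/def2-TZVP//B3LYP-D3(BJ)/def2-SVP in the gas phase, came out 4.5 kcal/mol too large. Member against member, the barrier in electronic energy above the separated molecules at ωB97M-V/def2-TZVP//B3LYP-D3(BJ)/def2-SVP in the gas phase of the methoxycarbonyl member lies 1.5 kcal/mol below that of the methyl member.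

What do the two transition states show at the bond that touches the group? By bond order is meant the Wiberg bond order in the IAO basis, at B3LYP-D3(BJ)/def2-SVP. The bond to ask about at the substituted atom is C6-C1. The two members are about the same in the mean share of their change in bond order that the two forming bonds have made and the share of its change in bond order that C6-C1 has made, all at the transition state.

The other new bond is C9-O4, at the end of the diene that carries no group. C9-O4 stands at 41% of its change in bond order at the transition state of the methyl member, and C9-O4 stands at 46% of its change in bond order at the transition state of the methoxycarbonyl member. At the transition state of the methoxycarbonyl member, C6-C1 and C9-O4 are about equally far along.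

How evenly do the bonds change in each member? The synchronicity at the transition state of the methoxycarbonyl member, 0.96, is larger than that at the transition state of the methyl member, 0.89.

Where on the path does each transition state stand? The transition state is central in both members.

And where does the step end, once the new ring has closed? The reaction energy in electronic energy between the separate, relaxed molecules of the two sides at ωB97M-V/def2-TZVP//B3LYP-D3(BJ)/def2-SVP in the gas phase for the methoxycarbonyl member, -7.9 kcal/mol, is higher than that for the methyl member, -10.4 kcal/mol.

One question remains: how do the two barriers compare at the level of the geometries? The barrier in electronic energy above the separated molecules at B3LYP-D3(BJ)/def2-SVP in the gas phase for the methyl member, 20.1 kcal/mol, and that for the methoxycarbonyl member, 19.3 kcal/mol, are about the same.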